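What bonds change in the step `Clc1ccc([CH:1]=[N+:2]=[N-:7])cc1.N#C[C:8]#[C:5]C#N>>N#C[C:8]1=[C:5](C#N)[N:7]=[N:2][C@@H:1]1c1ccc(Cl)cc1`, and what barrier does the calculation give for it?

C1 of `[N-:7]=[N+:2]=[CH:1]c1ccc(Cl)cc1` carries one hydrogen and a benzene ring with chlorine para to C1, and it is double-bonded to N2, which bears a formal positive charge. N2 is double-bonded in turn to the terminal atom N7, which bears a formal negative charge. In `N#C[C:8]#[C:5]C#N` the triple bond C8-C5 has one cyano group on each of its carbons. C8 and C5 are alike as drawn. As drawn, from left to right, this step is a 1,3-dipolar cycloaddition of a diazo compound to an alkyne.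

The chain of three atoms C1, N2 and N7 is joined at both of its ends to the two carbons of the triple bond. Two bonds form: the new bond C1-C8 and the new bond N7-C5. C1-N2 drops to a single bond, and C8-C5 drops to a double bond. N7-N2 is drawn as a double bond on each side of the arrow. The formal charges on N2 and N7 are absent from the drawn product. The benzene ring, the chlorine and the two cyano groups stay as drawn, and none of their bonds stands among those that change.

The product `N#C[C:5]1=[C:8](C#N)[C@@H:1](c2ccc(Cl)cc2)[N:2]=[N:7]1` holds one new ring of five atoms, in the sequence C1, C8, C5, N7, N2. C1 now has four single bonds, to hydrogen, the para-chlorophenyl ring, N2 and C8, and it is drawn as a stereocentre. C8 and C5 each keep a cyano group and share the ring's carbon-carbon double bond.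

Gas phase, electronic energies, barriers from the separated molecules; the geometries come from B3LYP-D3(BJ)/def2-SVP. At M06-2X/def2-TZVP this step's barrier is 9.1 kcal/mol, at ωB97M-V/def2-TZVP 7.1 kcal/mol: a move by -2.0 kcal/mol. In its class, 226 steps computed alike, the same change comes to -1.9 kcal/mol in the median and to between -2.4 kcal/mol and -1.4 kcal/mol in eight of ten: this step lies inside that span. What to allow for on a next step of this class computed alike: 0.5 kcal/mol around the barrier at M06-2X/def2-TZVP with the class's median added, as in eight of ten or more of these steps. This step's own sum, 7.2 kcal/mol, misses its barrier at ωB97M-V/def2-TZVP by 0.1 kcal/mol: within the allowance.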